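`[c:10]1(cc(OC)c(OC)[cH:2][c:5]1-[c:4]1[c:8](nn2[c:7]1[n:6]c(nc2N(CC)CC)C)[CH3:3])[Br:1]`

The molecule consists of two ring systems. One is a fused pair, a five-membered ring sharing an edge with a six-membered ring, with a nitrogen atom at the ring junction belonging to both. The other is a single benzene ring. One single bond, from C4 of the five-membered ring to C5 of the benzene ring, joins them: `[c:10]1(cc(OC)c(OC)[cH:2][c:5]1-[c:4]1[c:8](nn2[c:7]1[n:6]c(nc2N(CC)CC)C)[CH3:3])[Br:1]`. What happens here is the passage of two joined aromatic rings through one plane. The six-membered ring carries a diethylamino group and a methyl group, both remote from the axis, and the benzene ring carries two methoxy groups on neighbouring carbons, also away from it. The account below follows the atoms that flank the axis. Structures and energies rest on a neural network potential named OrbMol v2. Next to the axis, C8 bears a methyl group, C7 belongs to a fused ring, C2 bears a hydrogen and C10 bears a bromine. The flanking atoms on the fused side belong to the five-membered ring, and those on the other side are the ortho carbons of the benzene ring. Turning the benzene ring about the axis carries these atoms past one another in pairs. In the flat form C7 lines up with C2, and C8 with C10. N6, bonded to C7, and H2, bonded to C2, stand at one edge of the molecule, while H3, on the methyl carbon attached to C8, and Br1, on C10, stand at the other.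

The drawing gives the connections and leaves the geometry open. How far apart do the ring planes stand at the start? What happens to the bond C4-C5 and to the angle beside it on the way through? Which contacts mark the two edges? How much energy does the passage cost, and does either end lie below the other? The potential mimics ωB97M-V with def2-TZVPD.

The twist about C4-C5 is about 60° at the start, 0° in the transition state and about 60° at the end. The torsion angle C7-C4-C5-C10 measures 180° at the saddle. The axis itself can be followed along the path. C4-C5 runs from 1.47 Å at the start to 1.50 Å in the transition state and to 1.47 Å at the end. The angle on the bromine side of the benzene ring can be followed in the same way. At the start the angle C4-C5-C10 is 124°, at the saddle point 131°, at the end 124°. Two contacts mark the edges of the passage. Where C7 passes C2, the nearest approach is N6···H2 at 1.94 Å. On the edge where C8 faces C10, the closest contact at the transition state is H3···Br1 at 2.74 Å.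

The energies come next. Gas-phase electronic energy is meant, measured from the first minimum. The passage has a barrier of 13.9 kcal/mol. The path started from one starting conformer. End minus start is 0.1 kcal/mol, too little to call one the lower. Only this passage was computed, not the one that brings C7 past C10.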